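In `C[CH:6]=[N+:4]=[N-:2].COC(=O)[CH:9]=[C:7](C)C>>COC(=O)[C@@H:9]1[C@@H:6](C)[N:4]=[N:2][C:7]1(C)C` the bonds to be made are C6-C9 and N2-C7, and none has to be broken outright: C6-N4 and C9-C7 each drop to a single bond.

What does each molecule bring to this? On the left, C6 carries one methyl group and one hydrogen and is double-bonded to N4. N4 bears the formal positive charge and is double-bonded to N2, the terminal nitrogen, which bears the formal negative charge. On the right, C9 carries the ester group and one hydrogen, C7 carries two methyl groups, and C9 and C7 are joined by a double bond.

Which end meets which? C6 is the carbon end of the three-atom chain C6, N4, N2, and N2 is its nitrogen end. C6 bonds to C9, the carbon with the ester group; N2 bonds to C7, the carbon with the two methyl groups. Each end of the chain is tied to one end of the alkene unit, so a ring closes.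

What does the product look like as drawn? Going round the ring, the atoms are C9, C6, N4, N2 and C7, and then C9 again: a five-membered ring. N4-N2 is drawn as a double bond on both sides of the reaction, and in the product neither nitrogen bears a formal charge. C6 and C9 are stereocentres as drawn, and C7 is a quaternary carbon with its two methyl groups.

What shape does the saddle point have? There the reacting atoms form a ring of five atoms, and the ester carbonyl group is s-cis to the reacting C9-C7 double bond.

How high is the barrier to this ring closure?

Each number in a solvent rests on single points at the gas-phase geometries, in electronic energy at B3LYP-D3(BJ)/def2-SVP, and is set against the gas phase; the barrier is counted from the complex of the two partners; up to 0.5 kcal/mol counts as about the same. The calculation finds a barrier of 16.8 kcal/mol in the gas phase.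

For acetonitrile, the conductor-like model lowers the barrier by 0.7 kcal/mol; SMD lowers it by 0.8 kcal/mol.

For toluene, the conductor-like model lowers the barrier by 0.4 kcal/mol; SMD lowers it by 0.3 kcal/mol: both count as about the same as in the gas phase.

Between the two solvents in the conductor-like model the barrier differs by 0.3 kcal/mol, which counts as about the same.

The charges are IAO charges. The labelled atoms are C6, N4 and N2 of the diazo unit and C9 and C7 of the alkene unit: C6-C9 and N2-C7 form, and C6-N4 and C9-C7 drop to single bonds. The labelled atoms bear 0.38 e less charge, whatever its sign, at the transition state than at the reactant end of the path. Take 100 steps computed alike whose labelled atoms bear over 0.10 e less charge, signs aside, at the transition state: acetonitrile in the conductor-like model lowers the barrier in 31 of them, leaves it about the same in 35 and raises it in 34; this step is among the 31 with the lower barrier; in SMD acetonitrile lowers this step's barrier.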